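`O=[C:2]=[CH:5]Br.COC(OC)[CH:3]=[O:1]`

Bromine sits on C5 of `O=[C:2]=[CH:5]Br`, and C5 is double-bonded to C2, the central carbon of the ketene, which also carries the terminal oxygen. In `COC([CH:3]=[O:1])OC` the aldehyde carbon C3 bears a hydrogen and a neighbouring carbon with two methoxy groups, and O1 is the carbonyl oxygen. What has to change? C5-C3 and C2-O1 are new bonds, and C5-C2 and C3-O1 each drop to a single bond. The product `COC(OC)[C@H]1OC(=O)[C@H]1Br` holds a four-membered ring.

What could one say about the energy from this alone? The forecaster reasoned that the two new bonds would form in one step with charge separated at the saddle point. The forecaster reasoned that bromine on C5 would make C2 a readier target and would help carry the developing negative charge. It thought that bromine would also hinder the carbon that must close onto C3. The forecaster argued that the gas phase would leave the separated charge unrelieved and that the addition would be feasible but slow. For the balance of the reaction, the forecaster reasoned that two pi bonds would be traded for two sigma bonds and a ring. It expected that exchange to release energy and the four-membered ring to eat into the gain.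

How high is the saddle point, and counted how? What follows is electronic energy at ωB97M-V/def2-TZVP on geometries from B3LYP-D3(BJ)/def2-SVP in the gas phase wherever nothing else is named, with each barrier counted from the separated molecules. Counted that way, the calculation gives a barrier of 19.1 kcal/mol in electronic energy above the separated molecules at ωB97M-V/def2-TZVP//B3LYP-D3(BJ)/def2-SVP in the gas phase. The blind forecast of 27.0 kcal/mol for the barrier in electronic energy above the separated molecules at ωB97M-V/def2-TZVP//B3LYP-D3(BJ)/def2-SVP in the gas phase lies 7.9 kcal/mol over the calculated value. And what separates the two sides of the reaction? The computed answer is a reaction energy in electronic energy between the separate, relaxed molecules of the two sides at ωB97M-V/def2-TZVP//B3LYP-D3(BJ)/def2-SVP in the gas phase that comes to -39.0 kcal/mol. As for that balance, the blind forecast of -20.0 kcal/mol for the reaction energy in electronic energy between the separate, relaxed molecules of the two sides at ωB97M-V/def2-TZVP//B3LYP-D3(BJ)/def2-SVP in the gas phase lies 19.0 kcal/mol over the calculated value.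

Is a bare electronic barrier the right number to quote? Zero-point energy is the next thing to ask about, and with it the saddle point stands at a barrier of 20.6 kcal/mol in electronic energy with zero-point energy above the separated molecules at ωB97M-V/def2-TZVP//B3LYP-D3(BJ)/def2-SVP in the gas phase. Enthalpy comes to a barrier of 19.9 kcal/mol in enthalpy above the separated molecules at ωB97M-V/def2-TZVP//B3LYP-D3(BJ)/def2-SVP in the gas phase. For free energy with harmonic modes, the calculation arrives at a barrier of 33.5 kcal/mol in free energy (harmonic, 1 atm) above the separated molecules at ωB97M-V/def2-TZVP//B3LYP-D3(BJ)/def2-SVP in the gas phase. Treating the low modes after Grimme brings a barrier of 34.3 kcal/mol in free energy (low modes after Grimme, 1 atm) above the separated molecules at ωB97M-V/def2-TZVP//B3LYP-D3(BJ)/def2-SVP in the gas phase.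

What does the reference state do to these figures? The standard state of a free energy for dissolved molecules is the reference concentration at which each molecule is counted, stated in moles per litre. On that footing the harmonic treatment comes to a barrier of 31.6 kcal/mol in free energy (harmonic, 1 M) above the separated molecules at ωB97M-V/def2-TZVP//B3LYP-D3(BJ)/def2-SVP in the gas phase. The treatment after Grimme comes to a barrier of 32.4 kcal/mol in free energy (low modes after Grimme, 1 M) above the separated molecules at ωB97M-V/def2-TZVP//B3LYP-D3(BJ)/def2-SVP in the gas phase.

How much depends on the functional? The structures can stay as they are while the energy is evaluated anew: keeping the structures of the saddle point and of the minima on both sides as B3LYP-D3(BJ)/def2-SVP gave them, the barrier in electronic energy above the separated molecules in the gas phase is 15.5 kcal/mol at B3LYP-D3(BJ)/def2-SVP, 17.6 kcal/mol at M06-2X/6-31G(d), 15.2 kcal/mol at PBE0-D3(BJ)/def2-TZVP, 21.5 kcal/mol at ωB97X-D/def2-TZVP and 19.1 kcal/mol at ωB97M-V/def2-TZVP. Each of these can also be set beside the level that made the geometries. Going from B3LYP-D3(BJ)/def2-SVP to M06-2X/6-31G(d)//B3LYP-D3(BJ)/def2-SVP, in electronic energy in the gas phase, raises the barrier, counted from the separated molecules, by 2.1 kcal/mol. Going from B3LYP-D3(BJ)/def2-SVP to PBE0-D3(BJ)/def2-TZVP//B3LYP-D3(BJ)/def2-SVP, in electronic energy in the gas phase, moves the barrier, counted from the separated molecules, by 0.3 kcal/mol, which counts as about the same. Going from B3LYP-D3(BJ)/def2-SVP to ωB97X-D/def2-TZVP//B3LYP-D3(BJ)/def2-SVP, in electronic energy in the gas phase, raises the barrier, counted from the separated molecules, by 6.0 kcal/mol.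

One question remains: what does a surrounding continuum do to the barrier? For the polar medium, going from the gas phase to a conductor-like polarizable continuum model of acetonitrile at B3LYP-D3(BJ)/def2-SVP, in electronic energy, moves the barrier, counted from the separated molecules, by 1.0 kcal/mol, which counts as about the same, and going from the gas phase to the SMD (solvation model based on density) continuum model of acetonitrile at B3LYP-D3(BJ)/def2-SVP, in electronic energy, moves the barrier, counted from the separated molecules, by 0.1 kcal/mol, which counts as about the same. For the other medium, going from the gas phase to a conductor-like polarizable continuum model of toluene at B3LYP-D3(BJ)/def2-SVP, in electronic energy, moves the barrier, counted from the separated molecules, by 0.6 kcal/mol, which counts as about the same, and going from the gas phase to the SMD (solvation model based on density) continuum model of toluene at B3LYP-D3(BJ)/def2-SVP, in electronic energy, moves the barrier, counted from the separated molecules, by 0.0 kcal/mol, which counts as about the same.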